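How high is the barrier of this step, and where does its transition state lie?

Let us begin with what the forecaster could see. It had the two structures, the bonds that change, the level and the medium, and it had no number of the calculation. Here is the step as it stood before the forecaster: `C/C=C/[CH:2]=[CH:9]\[CH:5]=[CH:4]/[CH2:6]CC>>C/C=C/[CH2:2]/[CH:9]=[CH:5]\[CH:4]=[CH:6]\CC`. The step drawn here, read from left to right, is a [1,5]-sigmatropic hydrogen shift.

Keep the drawing beside you and read it from the left. C2 carries the propenyl group and C6 carries the ethyl group, and between them run C9, C5 and C4. H6-C6 breaks and H6-C2 forms. C9-C2 drops to a single bond and C4-C5 drops to a single bond, while C6-C4 rises to a double bond and C5-C9 rises to a double bond.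

Now follow the reasoning from those structures. The forecaster pictured H6 passing across the chain while the carbons shared one delocalized electron system. It reasoned that a cis link in the chain would hold C2 and C6 close enough for H6 to bridge them. The forecaster assumed that no charge would build up, and it argued that the barrier would depend mainly on bending the chain and stretching the carbon-hydrogen bond. The forecaster thought that the propenyl group on C2 would extend the delocalization and would ease the barrier somewhat. To the forecaster the reactant was a conjugated triene and the product a skipped system, so it expected the step to run uphill. It judged that this would push the transition state slightly toward the product. The forecaster inferred its barrier by setting the conjugative help against the intrinsic cost of the shift. It expected a central transition state. It guessed that H6-C2 would be a little shorter than H6-C6, with both near midpoint values.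

With that reasoning in mind, we can turn to the calculation, beginning with the height of the climb. Energies are given in free energy (low modes after Grimme, 1 atm) at ωB97X-D/def2-TZVP//B3LYP-D3(BJ)/def2-SVP in the gas phase, unless something else is named, and a barrier is counted from the reactant at its lowest located minimum. With the saddle point and the minima on both sides kept as optimised at B3LYP-D3(BJ)/def2-SVP, the barrier in free energy (low modes after Grimme, 1 atm) above the reactant at its lowest located minimum in the gas phase comes to 37.6 kcal/mol at B3LYP-D3(BJ)/def2-SVP, 38.7 kcal/mol at B3LYP-D3(BJ)/6-31G(d), 38.9 kcal/mol at B3LYP-D3(BJ)/def2-TZVP, 38.4 kcal/mol at ωB97X-D/def2-SVP and 40.0 kcal/mol at ωB97X-D/def2-TZVP. The blind forecast of 32.0 kcal/mol for the barrier in free energy (low modes after Grimme, 1 atm) above the reactant at its lowest located minimum at ωB97X-D/def2-TZVP//B3LYP-D3(BJ)/def2-SVP in the gas phase was 8.0 kcal/mol too low.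

Between the two ends, the step carries a reaction energy of 3.0 kcal/mol in free energy (low modes after Grimme, 1 atm) between the separate, relaxed molecules of the two sides at ωB97X-D/def2-TZVP//B3LYP-D3(BJ)/def2-SVP in the gas phase.

Now the surroundings. Going from the gas phase to the SMD (solvation model based on density) continuum model of acetonitrile at B3LYP-D3(BJ)/def2-SVP, in electronic energy, raises the barrier, counted from the reactant at its lowest located minimum, by 1.1 kcal/mol. As a second test of the surroundings, going from the gas phase to the SMD (solvation model based on density) continuum model of toluene at B3LYP-D3(BJ)/def2-SVP, in electronic energy, moves the barrier, counted from the reactant at its lowest located minimum, by 0.6 kcal/mol, which counts as about the same.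

Let us take the two bonds to H6 one at a time, starting with the bond that breaks. The calculation has H6-C6 at 1.10 Å at the reactant end of the path. Then comes H6-C6 at 1.44 Å at the transition state. The forecast of 1.47 Å for H6-C6 was 0.03 Å too long, which counts as a hit.

Next is the bond that forms. The optimised structure has H6-C2 at 1.48 Å. The forecast of 1.42 Å for H6-C2 was 0.06 Å too short, which counts as a hit. The path then ends with H6-C2 at 1.11 Å at the product end of the path. Of the two, H6-C2 at the transition state, 1.48 Å, is longer than H6-C6, 1.44 Å.

Lengths are one measure, and bond orders give us a second. By bond order is meant the Wiberg bond order in the IAO basis, by charge the IAO charge, at B3LYP-D3(BJ)/def2-SVP. The two bonds to H6 show a bond order of 0.46 for H6-C6 at the transition state and a bond order of 0.43 for H6-C2. Along the chain of carbons, one pair of links shows a bond order of 1.39 for C6-C4 and a bond order of 1.52 for C5-C9. The other pair shows a bond order of 1.30 for C9-C2 and a bond order of 1.40 for C4-C5.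

How far has each bond come? The path has a single stage, and along the path H6-C6 and H6-C2 change together. H6-C6 has covered 51% of the way to its product bond order at the transition state, and H6-C2 has covered 46% of the way to its product bond order. The two forming and breaking bonds have made 48% of their change in bond order on average. The blind forecast that the transition state would be central holds: the transition state is central.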